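Which groups sit on or next to the reacting atoms can be read off the drawn reaction, `COC(=O)[C:10]1=[C:3](c2ncco2)[N:8](C)[C:9](=[O:5])[C:2]1=[O:4]>>COC(=O)[C:10](/[C:3](c1ncco1)=[N:8]/C)=[C:2]=[O:4].[C-:9]#[O+:5]`. C10 carries the ester group, a methoxycarbonyl unit. C3 carries an oxazole ring, joined through the ring carbon that stands between that ring's nitrogen and its oxygen. N8 carries a methyl group. C9, with O5, is the carbonyl carbon of an amide, bonded to N8. C2, with O4, is a ketone carbonyl carbon, bonded to C9 on one side and to C10 on the other.

How are these atoms linked in the reactant? They make up one ring, running C10, C3, N8, C9, C2 and back to C10. The ring is five-membered, with N8 as its one nitrogen. C10 and C3 share its one carbon-carbon double bond, and the two carbonyl carbons stand side by side.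

As drawn, from left to right, this step is a loss of carbon monoxide from a pyrrole-2,3-dione to an imidoylketene.

Which bonds break? Two do, N8-C9 and C9-C2. Both of them end at C9, so C9 leaves with O5 alone and the ring opens. No bond forms between atoms that were apart in the reactant. The small product is carbon monoxide, made of C9 and O5, and in it C9-O5 rises to a triple bond.

What becomes of the atoms that remain? N8 keeps its methyl group and its link to C3, and N8-C3 rises to a double bond, the imine of the open product. C10-C3 drops to a single bond. C2-C10 rises to a double bond. C2 then has two double bonds as drawn, one to C10 and one to O4, and these make up the ketene unit.

Where do the groups end up? The ester group stays on C10, now a ketene carbon. The oxazole ring stays on C3, now the imine carbon. The methyl group stays on N8. No bond inside the ester group or the oxazole ring stands among those that change. One molecule has become two: the open chain, with the ketene unit joined to the imine through C10-C3, and carbon monoxide.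

A bond's progress is the share made of its change in Wiberg bond order from end to end of the path; the energies, electronic, in the gas phase, at B3LYP-D3(BJ)/def2-SVP, count from the minimum at the reactant end of the path. The step has a barrier of 44.2 kcal/mol and a reaction energy of +35.1 kcal/mol. The saddle point in numbers: N8-C9 2.10 Å (bond order 0.30) and C9-C2 2.24 Å (bond order 0.26).

72%: so far, on the mean, the two breaking bonds have come at the saddle point; over 128 steps of the class, computed alike, the median is 74%, and the middle eight tenths run from 72% to 77%: this step lies at the lower edge of that span, within a point of its end. Of these steps the half with a reaction energy of +37.8 kcal/mol or under has its saddle points at a median of 73%, the other half at 75%: in this class the bonds have come less far at the saddle points of the less uphill steps; this step is of the less uphill half. Beside two other classes computed alike, from the most downhill on, each with its median reaction energy and the median of how far the bonds have come at its saddle points: 3,859 steps of the kind a Diels-Alder reaction: -34.9 kcal/mol, 35%; 55 steps of the kind a 4 pi electrocyclic ring closure of a pentadienyl cation: -19.9 kcal/mol, 29%; this step's own class, 128 steps: +37.8 kcal/mol, 74%. A next step of this step's class has 3 points to allow for around the class's median: eight of ten or more of its steps keep within that; less far the less uphill that next step is. On the same geometries the more reliable ωB97M-V/def2-TZVP gives this step a reaction energy of +25.0 kcal/mol. At ωB97M-V/def2-TZVP the median reaction energy for this step's class would be about +29 kcal/mol in place of +37.8 kcal/mol.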